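Begin with what the forecaster could see: the two structures, the list of bonds that change, the level and the medium. What stayed hidden from it? Every energy, every length and every bond order of the calculation. You can look at the same drawing now: `[C:3](=[NH:1])=[CH:5][CH:2]=[CH2:6].C=[CH:10]N>>[H]/[N:1]=[C:3](/[CH:5]=[CH:2]\[CH3:6])[C:10](=C)N`. Partner A is `C=[CH:10]N`, which bears H10 and C10, and partner B is `[CH2:6]=[CH:2][CH:5]=[C:3]=[NH:1]`, which bears N1, C2, C3, C5 and C6.

Read the structures with care before you reason about them. C10 carries the amino group and H10, and its other neighbour is a methylene end. In partner B, C3 is doubly bonded to both N1 and C5, and C5 is singly bonded to C2, which is doubly bonded to the methylene end C6. Across the arrow, C3-C10 and C6-H10 form and C10-H10 breaks. C3-C5 drops to a single bond, C5-C2 rises to a double bond and C6-C2 drops to a single bond. Six atoms make up the ring of the transition state: H10, C10, C3, C5, C2 and C6. N1 stays outside it.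

What would you make of that with only the drawing in hand? The forecaster judged the step to be a concerted group transfer of the ene type. It expected the step to be costly for two reasons. It reasoned that H10 was a vinylic hydrogen and not an allylic one. It thought a vinylic carbon-hydrogen bond costly to break. It also argued that the polarity was mismatched. To the forecaster the amino group made the remote methylene carbon the nucleophilic site of partner A. It reasoned that C10 would rather accept electrons than donate them and that C10 still had to bond to the electrophilic carbon C3. The imine nitrogen was expected to help by making C3 a good acceptor. The forecaster weighed these points and guessed a figure for the barrier. It reasoned that a downhill step over so costly a transfer should have a central transition state. It expected C10-H10 to be clearly stretched and C3-C10 to be still long. It guessed a length for each.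

Now go to the saddle point itself. The optimised structure has a single imaginary frequency of 1148i cm-1. Which bonds carry that mode? Of the stretching of the three forming and breaking bonds in the imaginary mode, C10-H10 makes up 48%, and of the stretching of the three forming and breaking bonds in the imaginary mode, C6-H10 makes up 49%. For the bond between the two carbons, of the stretching of the three forming and breaking bonds in the imaginary mode, C3-C10 makes up 4%.

Take that bond, C3-C10, and compare its two ends. The path closes with C3-C10 measuring 1.51 Å at the product end of the path, and against that stands C3-C10 measuring 2.03 Å at the transition state. The forecast of 2.05 Å for C3-C10 came out 0.02 Å too long, which counts as a hit.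

Next comes the bond that breaks, C10-H10. The path opens with C10-H10 measuring 1.10 Å at the reactant end of the path, and the saddle point has C10-H10 measuring 1.30 Å at the transition state. The forecast of 1.38 Å for C10-H10 came out 0.08 Å too long, which counts as a hit.

H10 is bound for C6, so look there too. The optimised structure has C6-H10 measuring 1.50 Å, set against C6-H10 measuring 1.10 Å at the product end of the path.

How far has each bond come? By bond order is meant the Wiberg bond order in the IAO basis, by charge the IAO charge, at B3LYP-D3(BJ)/def2-SVP. For the three bonds that form or break, you read a C3-C10 bond order of 0.43 at the transition state, a C10-H10 bond order of 0.54 and a C6-H10 bond order of 0.35. Along the chain of partner B the same structure has a C3-C5 bond order of 1.30, a C5-C2 bond order of 1.47 and a C6-C2 bond order of 1.40. The bond to nitrogen, beyond the ring, has a C3-N1 bond order of 2.06.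

Put those on a common scale. C3-C10 stands at 43% of its change in bond order, and C6-H10 stands at 37% of its change in bond order. C10-H10 stands at 43% of its change in bond order, and C3-C10 and C10-H10 are about equally far along at the transition state. The three forming and breaking bonds have made 41% of their change in bond order on average at the transition state. The blind forecast that the transition state would be central holds: the transition state is central.

What about the two partners as wholes? Partner A has given up 0.03 e of charge at the transition state, and partner B has taken up 0.03 e of charge at the transition state.

Now you are ready for the energy. Unless something else is named, an energy here is an electronic energy at ωB97M-V/def2-TZVP on geometries from B3LYP-D3(BJ)/def2-SVP in the gas phase, and a barrier is counted from the separated molecules. What goes into the height of this pass? You can split it into the work of bending each partner into its shape at the saddle point and the interaction of the two bent partners. The 24.0 kcal/mol of electronic energy to distort partner A, the 35.0 kcal/mol of electronic energy to distort partner B and the electronic interaction energy of -22.5 kcal/mol between them add up to the barrier of 36.5 kcal/mol in electronic energy above the separated molecules at B3LYP-D3(BJ)/def2-SVP in the gas phase.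

Last comes the climb itself. Keeping the structures of the saddle point and of the minima on both sides as B3LYP-D3(BJ)/def2-SVP gave them, the barrier in electronic energy above the separated molecules in the gas phase is 36.5 kcal/mol at B3LYP-D3(BJ)/def2-SVP, 44.2 kcal/mol at M06-2X/def2-TZVP and 44.4 kcal/mol at ωB97M-V/def2-TZVP. The blind forecast of 40.0 kcal/mol for the barrier in electronic energy above the separated molecules at ωB97M-V/def2-TZVP//B3LYP-D3(BJ)/def2-SVP in the gas phase came out 4.4 kcal/mol too low.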